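`CC(=O)[C:5]#[N+:3][S-:8].CO[C@H](C)[CH:9]=[O:6]`

C5-O6 and S8-C9 are the two bonds to be made in `CC(=O)[C:5]#[N+:3][S-:8].CO[C@H](C)[CH:9]=[O:6]>>CO[C@H](C)[C@@H:9]1[S:8][N:3]=[C:5](C(C)=O)[O:6]1`. No bond is drawn as breaking. O6-C9 drops to a single bond, and C5-N3 is drawn triple on the left and double on the right. The step drawn here, read from left to right, is a 1,3-dipolar cycloaddition of a nitrile sulfide to a carbonyl group. Partner A is `CC(=O)[C:5]#[N+:3][S-:8]`, which bears N3, C5 and S8, and partner B is `CO[C@H](C)[CH:9]=[O:6]`, which bears O6 and C9. An acetyl group sits on C5, and C9 carries a hydrogen and the carbon that bears the methoxy group. The product holds a five-membered ring.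

What has to be known now? How long are the new bonds at the saddle point, how far has each come, which partner gives electrons, and what does the reshaping cost? Charges are IAO charges and bond orders are Wiberg bond orders in the IAO basis, at B3LYP-D3(BJ)/def2-SVP. The optimised saddle point has 2.01 Å for C5-O6 and 2.49 Å for S8-C9 at the transition state. The end points of the path are C5-O6 at 1.37 Å at the product end of the path and S8-C9 at 1.87 Å.

How far has each new bond come? C5-O6 has made 27% of its change in bond order at the transition state, and S8-C9 has made 39% of its change in bond order. The two old bonds at this point carry a bond order of 2.19 for C5-N3 and a bond order of 1.54 for O6-C9. Where on the path does this saddle point lie? The transition state is early, and along the path the bonds change in one stage.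

Which partner gives electrons? In the calculation, partner A has given up 0.14 e of charge at the transition state, and partner B has taken up 0.14 e of charge at the transition state. And the frontier orbitals? Here the computed values say that the gap from the HOMO of partner B to the LUMO of partner A at B3LYP-D3(BJ)/def2-SVP, 4.4 eV, is smaller than the gap from the HOMO of partner A to the LUMO of partner B at B3LYP-D3(BJ)/def2-SVP, 5.6 eV.

Energies come next, and unless something else is named, an energy here is an electronic energy with zero-point energy at ωB97M-V/def2-TZVP on geometries from B3LYP-D3(BJ)/def2-SVP in the gas phase and a barrier is counted from the separated molecules. What does it cost to bend each partner into shape? The computed answer is that the electronic distortion energy of partner B at B3LYP-D3(BJ)/def2-SVP in the gas phase, 6.7 kcal/mol, is smaller than that of partner A, 17.3 kcal/mol. Set against this stands an electronic interaction energy of -24.5 kcal/mol between the two distorted partners at the transition state at B3LYP-D3(BJ)/def2-SVP in the gas phase.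

How high is the step? The calculation finds a barrier that comes to 2.9 kcal/mol above the separated molecules, in electronic energy with zero-point energy at ωB97M-V/def2-TZVP//B3LYP-D3(BJ)/def2-SVP in the gas phase. And where does it end? The path closes with a -41.8 kcal/mol reaction energy between the separate, relaxed molecules of the two sides, in electronic energy with zero-point energy at ωB97M-V/def2-TZVP//B3LYP-D3(BJ)/def2-SVP in the gas phase.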